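`FC(F)(F)[C:6]([CH:7]=[C:9]=[O:1])=[O:4].FC(F)C[CH:10]=[O:5]`

Two bonds have to be made, O4-C10 and C9-O5, in `FC(F)(F)[C:6]([CH:7]=[C:9]=[O:1])=[O:4].FC(F)C[CH:10]=[O:5]>>FC(F)C[C@H:10]1[O:4][C:6](C(F)(F)F)=[CH:7][C:9](=[O:1])[O:5]1`. As drawn, from left to right, this step is a [4+2] cycloaddition of an alpha-oxoketene with a carbonyl compound to a 1,3-dioxin-4-one.

One reactant is an alpha-oxoketene that carries a trifluoromethyl group. In it, C6 is a carbonyl carbon, double-bonded to O4 and bearing the trifluoromethyl group. Its neighbour C7 holds one hydrogen and a double bond to C9, and C9 is double-bonded to O1. The other reactant is an aldehyde: C10 carries one hydrogen, a double bond to O5 and a methylene group, whose neighbour is a carbon with two fluorines and one hydrogen.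

The drawing separates no pair of bonded atoms, and the remaining changes are changes of multiplicity. O4-C6 drops to a single bond. C7-C9 drops to a single bond. C10-O5 drops to a single bond. C6-C7 rises to a double bond.

The product is a single molecule built around a six-membered ring with two oxygen atoms in it. C10 has O4 and O5 as its neighbours in the ring, and its other two substituents are the hydrogen and the difluoroethyl chain. This makes C10 a stereocentre, drawn with one defined configuration, and neither reactant has a stereocentre. C9 is a ring carbonyl carbon, with O1 as its carbonyl oxygen and O5 and C7 as its neighbours in the ring.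

A reaction energy is the difference between the separate, relaxed molecules of the two sides; electronic energies in the gas phase are used throughout; both levels are run on one set of geometries, from B3LYP-D3(BJ)/def2-SVP. This step's reaction energy reads -34.1 kcal/mol at M06-2X/def2-TZVP and -32.3 kcal/mol at ωB97M-V/def2-TZVP; that is a shift of +1.8 kcal/mol. Over 473 counted steps of this class, the median shift is +1.9 kcal/mol and eight of ten fall between +1.2 kcal/mol and +2.5 kcal/mol; this step, one of those counted, lies inside that span. As to a further step of the class, add 1.9 kcal/mol to the value at M06-2X/def2-TZVP, and the result estimates its reaction energy at ωB97M-V/def2-TZVP, allowing 0.7 kcal/mol, as far as that span reaches from the median; what the margin covers is the shift's spread among the counted steps, not the error of either level. This step by the rule: -34.1 kcal/mol plus 1.9 kcal/mol comes to -32.2 kcal/mol, where ωB97M-V/def2-TZVP gives -32.3 kcal/mol; 0.1 kcal/mol apart, inside the margin.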